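`CO[C:7]1=[C:1](COC(C)=O)[CH2:4][S:6](=O)(=O)[CH2:3]1`

What happens to the loss of sulfur dioxide from this ring when the acetoxymethyl group on C1 is replaced by an isopropoxy group?

Let us go through it slowly. The single change sits on C1, and everything else in the two molecules is identical. In the acetoxymethyl member a carbon stands between C1 and the oxygen of the group; in the isopropoxy member an oxygen is bonded directly to C1. Here is the acetoxymethyl reaction with its labels: `CO[C:7]1=[C:1](COC(C)=O)[CH2:4][S:6](=O)(=O)[CH2:3]1>>CO[C:7]([C:1](COC(C)=O)=[CH2:4])=[CH2:3].O=[S:6]=O`. The isopropoxy reactant is `COC1=C(OC(C)C)CS(=O)(=O)C1`.

Now read the drawing. S6 is bonded to C3 and to C4, and two bonds break: C4-S6 and C3-S6. C1-C7 drops to a single bond, while C4-C1 and C7-C3 each rise to a double bond. The products are `[CH2:4]=[C:1](COC(C)=O)[C:7](=[CH2:3])OC`, with C3 and C4 as its methylene ends, and `O=[S:6]=O`. The changed group therefore stands on neither of the breaking bonds. C1 is bonded to C4, an atom that loses its bond to S6, and C3 is reached from C1 through C7.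

That leaves some open questions. How high is the barrier in each member? How far has each breaking bond come at the transition state? Where does the step end?

Start with the energies, where here the level is ωB97M-V/def2-TZVP//B3LYP-D3(BJ)/def2-SVP in the gas phase, energies are told in electronic energy and a barrier is measured from the reactant at its lowest located minimum, save where something else is named. Going from the isopropoxy member to the acetoxymethyl member lowers the barrier in electronic energy above the reactant at its lowest located minimum at ωB97M-V/def2-TZVP//B3LYP-D3(BJ)/def2-SVP in the gas phase by 2.8 kcal/mol, from 32.4 kcal/mol to 29.6 kcal/mol.

Next come the transition states, and for these the bond orders are of Wiberg's kind, in the IAO basis, at B3LYP-D3(BJ)/def2-SVP. The changed group stands on C1, and C1 is bonded to C4. The bond to ask about next is C4-S6. The share of its change in bond order that C4-S6 has made at the transition state of the isopropoxy member, 33%, is smaller than that at the transition state of the acetoxymethyl member, 58%.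

Then comes the bond on the other side of the sulfur, C3-S6. The share of its change in bond order that C3-S6 has made at the transition state of the isopropoxy member, 57%, is larger than that at the transition state of the acetoxymethyl member, 37%.

Now compare the two bonds inside each member. At the transition state of the isopropoxy member, C3-S6 is further along than C4-S6. For the other member, at the transition state of the acetoxymethyl member, C3-S6 is less advanced than C4-S6.

Look at both breaking bonds as a pair. The two members are about the same in the mean share of their change in bond order that the two breaking bonds have made and the synchronicity, all at the transition state. Where does the saddle point stand on the path? The transition state is central in both members.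

Now for the end of the step. The reaction energy in electronic energy between the separate, relaxed molecules of the two sides at ωB97M-V/def2-TZVP//B3LYP-D3(BJ)/def2-SVP in the gas phase for the isopropoxy member, 11.2 kcal/mol, is lower than that for the acetoxymethyl member, 15.9 kcal/mol.

The two barriers can also be read with the method used for the geometries. The barrier in electronic energy above the reactant at its lowest located minimum at B3LYP-D3(BJ)/def2-SVP in the gas phase for the isopropoxy member, 18.1 kcal/mol, is higher than that for the acetoxymethyl member, 15.0 kcal/mol.

And the share of its change that C3-S6 has made at the transition state: does it go along with the barrier in this pair?

In this pair the lower barrier in electronic energy above the reactant at its lowest located minimum at ωB97M-V/def2-TZVP//B3LYP-D3(BJ)/def2-SVP in the gas phase goes with the smaller share of its change in bond order that C3-S6 has made at the transition state.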